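`CO[C:9]1=[CH:10][CH:5]=[CH:1][CH2:6][S:3](=O)(=O)[CH2:4]1>>CO[C:9](/[CH:10]=[CH:5]\[CH:1]=[CH2:6])=[CH2:4].O=[S:3]=O`

`O=[N+]([O-])c1cccc([C:9]2=[CH:10][CH:5]=[CH:1][CH2:6][S:3](=O)(=O)[CH2:4]2)c1>>O=[N+]([O-])c1cccc([C:9](/[CH:10]=[CH:5]\[CH:1]=[CH2:6])=[CH2:4])c1.O=[S:3]=O`

Each of the two reactions drawn here, read from left to right, is a cheletropic loss of sulfur dioxide from a 2,7-dihydrothiepine 1,1-dioxide to a hexa-1,3,5-triene whose middle double bond is cis along the chain.

One group separates the two structures: C9 bears a methoxy group in the methoxy member and a 3-nitrophenyl group in the 3-nitrophenyl member. In the methoxy member an oxygen atom joins a methyl group to C9; in the 3-nitrophenyl member a benzene ring is bound directly to C9, and its nitro group stands meta to that point of attachment. Each reactant contains a seven-membered ring of one sulfur atom and six carbon atoms, and the sulfur carries two oxygen atoms outside the ring. The ring runs S3, C4, C9, C10, C5, C1, C6 and back to S3; C4 and C6 are its methylene carbons, and C10-C9 and C1-C5 are its double bonds. In both members the same two bonds break, C6-S3 and C4-S3, and S3 leaves with its two oxygen atoms. No bond forms between atoms that were apart in the reactant. The six carbons remain joined as an open chain. C9-C4 rises to a double bond, C5-C10 rises to a double bond, and C6-C1 rises to a double bond, while C10-C9 drops to a single bond and C1-C5 drops to a single bond. C9 itself loses no bond to sulfur; it is the direct neighbour of C4, one of the two carbons that lose a bond to S3. The products are sulfur dioxide, common to both members, and an open triene that keeps the changed group on C9.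

The two barriers have the same kind of zero: the reactant at its lowest located minimum; gaps of 1.0 kcal/mol or less are left uncalled; no structure is optimised anew in the solvent model: the geometries are the gas-phase ones; every barrier below is an electronic energy at B3LYP-D3(BJ)/def2-SVP.

In the gas phase one finds a barrier of 17.4 kcal/mol for the methoxy member and of 21.2 kcal/mol for the 3-nitrophenyl member: the two lie 3.8 kcal/mol apart, and the methoxy member has the lower barrier.

The barriers in a conductor-like polarizable continuum model of acetonitrile are 17.7 kcal/mol for the methoxy member and 21.9 kcal/mol for the 3-nitrophenyl member: the methoxy member has the lower barrier, by 4.2 kcal/mol.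

The methoxy member's barrier moves by +0.3 kcal/mol from the gas phase to the conductor-like model of acetonitrile, the 3-nitrophenyl member's by +0.7 kcal/mol; the gap between the two, counted as the 3-nitrophenyl member's barrier less the methoxy member's, changes from +3.8 kcal/mol to +4.2 kcal/mol, by 0.4 kcal/mol.

Over 128 counted pairs, made of 92 reactions of this class, the same change of medium moves a barrier by 1.2 kcal/mol in the median and a pair's gap by 0.3 kcal/mol, sizes without sign; eight of ten gaps move by 0.6 kcal/mol or less; the order that is called in the gas phase, in 67 pairs, stands in the conductor-like model of acetonitrile in 61, is turned round in none and is too close to call in 6; the count takes in this pair too.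

Turning to a further pair of the class, carry the gap over from the gas phase to the conductor-like model of acetonitrile unchanged and allow 0.6 kcal/mol, which covers eight cases of ten; a single barrier is another matter: its median move, 1.2 kcal/mol, is at least twice the gap's, 0.3 kcal/mol; what is counted is what the change of medium does to a pair's gap, not the error of the continuum model.

This pair's own move of the gap, 0.4 kcal/mol, lies within the 0.6 kcal/mol that covers eight cases of ten; the order of the two holds, with the methoxy member the lower in the gas phase as in the conductor-like model of acetonitrile.

How often such an estimate holds was counted on some computed cases of the class; for further cases it may hold less often.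

Outside that comparison, on the same geometries, the more reliable ωB97M-V/def2-TZVP gives gas-phase barriers of 34.6 kcal/mol for the methoxy member and 38.2 kcal/mol for the 3-nitrophenyl member.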